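The ring in which the bonds change holds six atoms at the saddle point, and all six are carbons of this reaction: `C[C@@H:9]([CH:5]=[CH2:8])[CH2:1][C:4](C(F)(F)F)=[CH2:2]>>C/[CH:9]=[CH:5]/[CH2:8][CH2:2][C:4](C(F)(F)F)=[CH2:1]`. Before the step, those six carbons make an open chain, running C2, C4, C1, C9, C5, C8, with a double bond at each end. The trifluoromethyl group stands on C4 and the methyl group on C9, and each stays on its carbon. Reading the two drawings atom by atom, C8-C2 forms and C9-C1 breaks. C5-C9 rises to a double bond and C1-C4 rises to a double bond. C8-C5 drops to a single bond and C4-C2 drops to a single bond. C9 carries a defined configuration in the reactant and is an alkene carbon in the product, drawn trans. The step drawn here, read from left to right, is a Cope rearrangement.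

The saddle point and the minima on both sides were optimised at B3LYP-D3(BJ)/def2-SVP, in the gas phase. In that optimised saddle point the ring is a chair: the six atoms lie roughly as in the chair form of cyclohexane, not as in its boat form. Anyone planning to make this product wants two things from such a calculation. How high is the barrier, and how much energy separates the two ends? A second question comes straight after those: how far do the answers differ from level to level on the same structures?

What follows is electronic energy at B3LYP-D3(BJ)/def2-SVP in the gas phase, with each barrier counted from the reactant at its lowest located minimum, wherever nothing else is named. On that footing the calculation gives a 28.8 kcal/mol barrier above the reactant at its lowest located minimum, in electronic energy at B3LYP-D3(BJ)/def2-SVP in the gas phase. For the two ends of the step, it comes out with a reaction energy that comes to -2.2 kcal/mol between the reactant and the product, each at its lowest located minimum, in electronic energy at B3LYP-D3(BJ)/def2-SVP in the gas phase.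

Now keep the structures and take single points. The first of them puts the step at a 30.1 kcal/mol barrier above the reactant at its lowest located minimum, in electronic energy at B3LYP/6-31G(d)//B3LYP-D3(BJ)/def2-SVP in the gas phase. Its two ends are separated by a reaction energy that comes to -3.3 kcal/mol between the reactant and the product, each at its lowest located minimum, in electronic energy at B3LYP/6-31G(d)//B3LYP-D3(BJ)/def2-SVP in the gas phase. Set against the starting level, going from B3LYP-D3(BJ)/def2-SVP to B3LYP/6-31G(d)//B3LYP-D3(BJ)/def2-SVP, in electronic energy in the gas phase, raises the barrier, counted from the reactant at its lowest located minimum, by 1.3 kcal/mol.

The remaining two levels share one functional and differ in basis set, so they can be read as a pair. The first of the pair yields a 31.9 kcal/mol barrier above the reactant at its lowest located minimum, in electronic energy at M06-2X/6-311+G(d,p)//B3LYP-D3(BJ)/def2-SVP in the gas phase. The two ends stand at a reaction energy that comes to -1.2 kcal/mol between the reactant and the product, each at its lowest located minimum, in electronic energy at M06-2X/6-311+G(d,p)//B3LYP-D3(BJ)/def2-SVP in the gas phase. Against the starting level, going from B3LYP-D3(BJ)/def2-SVP to M06-2X/6-311+G(d,p)//B3LYP-D3(BJ)/def2-SVP, in electronic energy in the gas phase, raises the barrier, counted from the reactant at its lowest located minimum, by 3.1 kcal/mol.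

On the same structures the second of the pair shows a 32.5 kcal/mol barrier above the reactant at its lowest located minimum, in electronic energy at M06-2X/def2-TZVP//B3LYP-D3(BJ)/def2-SVP in the gas phase. For its two ends there is a reaction energy that comes to -1.6 kcal/mol between the reactant and the product, each at its lowest located minimum, in electronic energy at M06-2X/def2-TZVP//B3LYP-D3(BJ)/def2-SVP in the gas phase. Against the starting level once again, going from B3LYP-D3(BJ)/def2-SVP to M06-2X/def2-TZVP//B3LYP-D3(BJ)/def2-SVP, in electronic energy in the gas phase, raises the barrier, counted from the reactant at its lowest located minimum, by 3.7 kcal/mol.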